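Start with the two molecules as drawn. One of them, `[H]/[N:4]=[C:5](N)/[C:8](C)=[N:6]/N`, holds a chain of four reacting atoms: N4, C5, C8 and N6. N4 carries one hydrogen and is doubly bonded to C5, which also bears an amino group. C5 is singly bonded to C8, which bears a methyl group and is doubly bonded to N6. N6 carries an amino group of its own. The other molecule is ammonia, `[NH3:1]`, with N1 and one of its hydrogens, H1, taking part.

Which bonds must change to reach `C[C:8]([N:6](N)[NH2:1])=[C:5](N)[NH2:4]`? N6-N1 forms and N4-H1 forms, while N1-H1 breaks. In the chain, N6-C8 drops to a single bond, C8-C5 rises to a double bond, and C5-N4 drops to a single bond. The reacting atoms N1, H1, N4, C5, C8 and N6 make up a ring of six atoms at the transition state.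

What would one expect from the structures alone? The forecaster reasoned that ammonia is a weak attacking partner and that a nitrogen is a poor site to attack. It reasoned that the new nitrogen-nitrogen bond should offer a small driving force, so the barrier was expected to be costly. The forecaster thought that the amino groups on the chain would make N6 still harder to attack. On the sequence, the forecaster argued that N6-N1 would have to develop before N4 could pull the proton away. It expected the proton to leave N1 while its bond to N4 would still be long, so that N1-H1 should change before N4-H1. The forecaster pictured the nitrogen-nitrogen closure first and the proton jump second, a course that should run in two stages through one transition state. It judged that the weak new bond would form only at a near-final geometry, so the transition state should be late.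

Two conventions come before the numbers: energies are given in electronic energy at B3LYP-D3(BJ)/def2-SVP in the gas phase, unless something else is named, and a barrier is counted from the complex of the two partners. Also, bond orders are Wiberg bond orders in the IAO basis.

How high is the top of the path? The calculation finds a barrier of 45.5 kcal/mol in electronic energy above the complex of the two partners at B3LYP-D3(BJ)/def2-SVP in the gas phase. Beside it stands a barrier of 54.3 kcal/mol in electronic energy above the complex of the two partners at ωB97M-V/def2-TZVP//B3LYP-D3(BJ)/def2-SVP in the gas phase. On the height: the blind forecast of 44.0 kcal/mol for the barrier in electronic energy above the complex of the two partners at B3LYP-D3(BJ)/def2-SVP in the gas phase lies 1.5 kcal/mol under the calculated value and counts as a hit.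

Where do the proton and the two nitrogens stand at that top? Look at H1 between N1 and N4, and at the gap from N6 to N1: at 48% of the stretch of the path in which the bonds change the electronic energy at B3LYP-D3(BJ)/def2-SVP in the gas phase is 45.5 kcal/mol above the complex of the two partners, with N4-H1 at 1.08 Å (bond order 0.69), N6-N1 at 2.08 Å (0.47), N1-H1 at 1.62 Å (0.21). As for its position, the blind forecast that the transition state would be late holds: judged by how far the bond changes have come, the transition state is late.

Do the bonds change one after the other? In the computed course, along the path N4-H1 changes before N6-N1, and along the path N6-N1 lags behind N1-H1. The forecast that N6-N1 would form before the proton moved therefore does not hold. For the two bonds to H1, the blind forecast that N1-H1 would change before N4-H1 along the path stays open: the calculation does not settle it. The forecast that the path would run in two stages does not hold: along the path the bonds change in one stage.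

What remains is the product end, where the thing to look at is the new link from N6 to N1 and the energy left over: at 100% of the stretch of the path in which the bonds change the electronic energy at B3LYP-D3(BJ)/def2-SVP in the gas phase is 28.3 kcal/mol above the complex of the two partners, with N4-H1 at 1.02 Å (bond order 0.84), N6-N1 at 1.44 Å (0.99), N1-H1 at 1.97 Å (0.07).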